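Look first at what sits on the atoms that react in `CO[C:5](C)=[C:6]=O.Fc1cc(F)cc([CH:4]=[O:2])c1>>CO[C@:5]1(C)[C:6](=O)[O:2][C@H:4]1c1cc(F)cc(F)c1`. On the left stands the ketene `CO[C:5](C)=[C:6]=O`. Its central carbon, C6, carries the terminal oxygen, and its other end, C5, carries a methoxy group and a methyl group. Next to it stands the aldehyde `[O:2]=[CH:4]c1cc(F)cc(F)c1`. Its carbonyl carbon, C4, bears one hydrogen and an aryl ring, and that ring has two fluorine atoms at the positions meta to C4. The carbonyl oxygen is O2.

So what do you have to work with? You have one double bond between C5 and C6 in the ketene and one double bond between C4 and O2 in the aldehyde. Now turn to the right-hand side, `CO[C@:5]1(C)[C:6](=O)[O:2][C@H:4]1c1cc(F)cc(F)c1`. What has been built there? The product has a four-membered ring of three carbons and one oxygen. Walk round it with me: C5 is bonded to C6, C6 to O2, O2 to C4, and C4 to C5.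

Which bonds have changed, then? Two bonds form: C5-C4 is a new bond, joining the two carbons, and C6-O2 is a new bond, joining the ketene carbon to the aldehyde oxygen. Neither partner loses an atom. C5-C6 drops to a single bond, and C4-O2 drops to a single bond. The terminal oxygen on C6 keeps its double bond and stands outside the ring as a carbonyl group. The methoxy and methyl groups stay on C5, and the hydrogen and the aryl ring stay on C4. Both C5 and C4 carry a defined configuration in the drawing.

What does it cost to reach this ring?

Each number in a solvent rests on single points at the gas-phase geometries, in electronic energy at B3LYP-D3(BJ)/def2-SVP, and is set against the gas phase; the barrier is counted from the complex of the two partners; up to 0.5 kcal/mol counts as about the same. The calculation gives a barrier of 18.4 kcal/mol in the gas phase. In the conductor-like model acetonitrile lowers the barrier by 0.3 kcal/mol and toluene lowers it by 0.1 kcal/mol: both count as about the same as in the gas phase. In SMD acetonitrile lowers the barrier by 0.1 kcal/mol and toluene lowers it by 0.1 kcal/mol: both count as about the same as in the gas phase. Which of the two continuum models is used, the conductor-like one or SMD, moves the barrier by no more than 0.5 kcal/mol for either solvent. Charges are IAO charges. The labelled atoms are, as drawn, C5 and C6 of the ketene and C4 and O2 of the aldehyde: C5-C4 and C6-O2 form, while C5-C6 and C4-O2 each drops to a single bond. Signs aside, the labelled atoms bear about as much charge at the transition state as at the reactant end of the path. Of every 100 steps computed alike whose labelled atoms bear about as much charge, signs aside, at the transition state, acetonitrile in the conductor-like model lowers the barrier in 47, leaves it about the same in 35 and raises it in 18: this step is one of the 35 with about the same barrier; in SMD acetonitrile leaves this step's barrier about the same.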